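`Fc1c(F)c(F)c(N2[CH2:8][CH:9]=[CH:4][CH2:3]2)c(F)c1F`

Which groups sit at the reacting atoms? The reacting carbons C8 and C3 are the two methylene carbons of a five-membered ring, each bonded to the ring nitrogen, and that nitrogen bears a pentafluorophenyl group: `Fc1c(F)c(F)c(N2[CH2:8][CH:9]=[CH:4][CH2:3]2)c(F)c1F>>Fc1c(F)c(F)c(-n2[cH:8][cH:9][cH:4][cH:3]2)c(F)c1F.[H][H]`.

The step drawn here, read from left to right, is a loss of dihydrogen from a five-membered ring (a 1,4-elimination across the ring).

What is the molecule on the left? It is a single molecule, the dihydropyrrole `Fc1c(F)c(F)c(N2[CH2:8][CH:9]=[CH:4][CH2:3]2)c(F)c1F`. C9 and C4 are the other two carbons of its five-membered ring, with C9 bonded to C8 and C4 bonded to C3, and the double bond of that ring as drawn lies between C9 and C4.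

How close do the fluorine atoms stand to the nitrogen? The pentafluorophenyl group is a six-membered ring of carbon with five fluorine atoms, and two of these sit on the carbons flanking the one bonded to the nitrogen.

What stands on the right? There are two molecules: `Fc1c(F)c(F)c(-n2cccc2)c(F)c1F`, a pyrrole with the pentafluorophenyl group on its nitrogen, and dihydrogen, `[H][H]`.

Which bonds are gone, and which one is new? Two bonds break, H8-C8 and C3-H3, and each methylene carbon gives up one of its two hydrogens. One bond forms: H8-H3, the bond of the dihydrogen molecule.

What happens to the bonds between the ring carbons? C8-C9 rises to a double bond, and C4-C3 rises to a double bond as well. C9-C4 drops to a single bond.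

Everything here is at B3LYP-D3(BJ)/def2-SVP in the gas phase, the geometries and harmonic frequencies too; throughout this class one molecule becomes two; for both reaction energies the reactant side's energy is taken off the product side's: a difference between the separate, relaxed molecules of the two sides; free energies are for ideal gases at 298.15 K, each species at 1 atm. The electronic reaction energy of this step, 10.1 kcal/mol, becomes -3.8 kcal/mol in free energy: the correction amounts to -13.9 kcal/mol. The entropy term alone comes to -7.7 kcal/mol: two molecules move and turn freely where one did, and what was vibration is now free motion; the rest of the correction, -6.2 kcal/mol, is zero-point energy and thermal enthalpy. Over 8,144 computed steps of every class in which one molecule becomes two (up to 24 non-hydrogen atoms), the corrections centre on a median of -15.1 kcal/mol, with four in five between -17.1 kcal/mol and -13.3 kcal/mol; without a class to go by, the estimate is the electronic reaction energy less 15.1 kcal/mol, give or take 2.0 kcal/mol. That margin comes from the steps counted, most of which lose a small molecule, and does not hold for every class: many steps that split a molecule take off about 18 kcal/mol. In this class by itself 210 steps are counted: a median correction of -14.7 kcal/mol, with four in five from -15.8 kcal/mol to -14.0 kcal/mol; the step told here stands over that range. Knowing the class sharpens the estimate: take 14.7 kcal/mol off the electronic reaction energy of a further step to reach the one in free energy, margin 1.1 kcal/mol, as far as that range reaches from the median; neither margin says how accurate a reaction energy is at this level: each measures the spread of the correction. Worked on this step, the rule by the count of molecules gives -5.0 kcal/mol; computed: -3.8 kcal/mol; 1.2 kcal/mol apart, inside the count's margin of 2.0 kcal/mol. Worked with the class's median, 10.1 kcal/mol less 14.7 kcal/mol comes to -4.6 kcal/mol, 0.8 kcal/mol from the computed -3.8 kcal/mol, inside the class's margin of 1.1 kcal/mol; of the two the class's rule lands nearer; since the class's margin is the longer side of the class's range, a step beyond the end nearer the median can still lie inside that margin.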